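Let us start with what the forecaster could see, and what not. It saw the drawn structures, the list of bonds that change, the level and the medium. It saw no number from the calculation. You are in the same position for the next few minutes, so look at the reactant `C[C:6]1([CH:3](O)[CH3:2])[N:7]=[N:1]1` with me.

What is there to read off? A three-membered ring holds C6, N7 and N1, with a double bond drawn between the two nitrogen atoms. C6 carries a methyl group and the side chain, which begins at C3. C3 bears the hydroxyl group and the methyl carbon C2, and H2 is one of the hydrogens on C2. The products are `C[C:6]1=[N:7][NH:1]1` and `O[CH:3]=[CH2:2]`. Now compare the two sides of the reaction. N1-H2 forms. C2-H2 breaks. C6-C3 breaks. The reacting atoms H2, C2, C3, C6 and N1 close a ring of five atoms at the transition state.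

How did the forecaster argue from there? The forecaster reasoned that a ring of this size, with N1 attached directly to C6, would be more compact than an ordinary hydrogen transfer and should raise the barrier. It reasoned that H2 would be hard to remove because C2 carries no acidifying group. The hydroxyl group on C3 was expected to help somewhat by supporting the new double bond of the departing fragment. The forecaster judged that the nitrogen-containing product would be destabilized against the reactant, so that the step should run uphill. From an uphill step the forecaster inferred that the transition state would come late. It expected C6-C3 to be stretched a good way beyond its starting length, and it expected N1-H2 to stand only moderately beyond a normal bond of its kind. All this led the forecaster to guess a demanding barrier.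

Now to the calculation, geometry first. At the start it gives C6-C3 at 1.52 Å at the reactant end of the path and C2-H2 at 1.10 Å. The saddle point shows lengths of 1.14 Å for N1-H2 and 1.60 Å for C2-H2 and 2.07 Å for C6-C3 at the transition state. At the far end the calculation gives N1-H2 at 1.03 Å at the product end of the path. What moves at the saddle point? The calculation finds a single imaginary frequency of 786i cm-1, and C2-H2 makes up 61% of the stretching of the three forming and breaking bonds in the imaginary mode.

How far have the bonds changed? A word on definitions: the charges are IAO charges and the bond orders are of Wiberg's kind, in the IAO basis. By that count, N1-H2 stands at 76% of its change in bond order at the transition state, and C2-H2 stands at 75% of its change in bond order. For the carbon-carbon bond, C6-C3 stands at 57% of its change in bond order. As a whole, on average the three forming and breaking bonds stand at 70% of their change in bond order. The calculation also finds that the path has a single stage.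

How high is the climb? The convention comes before any energy: barriers are counted from the minimum at the reactant end of the path; unless something else is named they are given in electronic energy, in the gas phase, at B3LYP-D3(BJ)/def2-SVP. The calculation gives a 65.9 kcal/mol barrier in electronic energy above the minimum at the reactant end of the path at B3LYP-D3(BJ)/def2-SVP in the gas phase. For the step from end to end it gives a reaction energy of 33.3 kcal/mol in electronic energy between the minima at the two ends of the path at B3LYP-D3(BJ)/def2-SVP in the gas phase.

Now take the guesses one by one. On where the saddle point lies, the blind forecast that the transition state would be late holds: the saddle point is late. On the carbon-carbon bond, the blind forecast of 2.10 Å for C6-C3 at the transition state came out 0.03 Å too long, which counts as a hit. On the new bond to nitrogen, the forecast of 1.35 Å for N1-H2 came out 0.21 Å too long. On the height of the climb, the blind forecast of 48.0 kcal/mol for the barrier in electronic energy above the minimum at the reactant end of the path at B3LYP-D3(BJ)/def2-SVP in the gas phase came out 17.9 kcal/mol too low. This step's barrier is better taken from ωB97M-V/def2-TZVP, which on the same geometries gives 74.8 kcal/mol.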